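Look at the two molecules before anything else. In `CC[N+:2](=[CH2:3])[O-:7]` the nitrogen N2 carries an ethyl group, a formal positive charge and a double bond to the methylene carbon C3, and the oxygen O7 beside it carries the formal negative charge. In `C[C:4]#[C:5]Br` the triple bond runs between C4, which bears a methyl group, and C5, which bears the bromine. What has to happen to reach `CC[N:2]1[CH2:3][C:4](C)=[C:5](Br)[O:7]1`? Two bonds form: C3-C4 is a new bond from the methylene end to the methyl-bearing carbon, and O7-C5 is a new bond from the oxygen to the bromine-bearing carbon. Along the way C3-N2 drops to a single bond, and the triple bond of the alkyne is drawn as a double bond in the product. The formal charges on nitrogen and oxygen are gone in the product as drawn.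

How are the reacting atoms arranged at the saddle point? They form a ring of five atoms. The saddle point and the minima on both sides were optimised at B3LYP-D3(BJ)/def2-SVP, and every other level you will hear about is a single point on those geometries.

Now the questions for today. How high is the barrier of this step? And by how much does the number differ when another level is applied to this saddle point?

You need a convention before any energy: what follows is electronic energy at B3LYP-D3(BJ)/def2-SVP in the gas phase wherever nothing else is named, with each barrier counted from the separated molecules.

Take the shifts first, beginning with the other basis set under the geometry's own functional: in electronic energy in the gas phase, the change from B3LYP-D3(BJ)/def2-SVP to B3LYP-D3(BJ)/6-31G(d)//B3LYP-D3(BJ)/def2-SVP lowers the barrier, counted from the separated molecules, by 1.2 kcal/mol. What about the next functional with the original basis set? Here, in electronic energy in the gas phase, the change from B3LYP-D3(BJ)/def2-SVP to PBE0-D3(BJ)/def2-SVP//B3LYP-D3(BJ)/def2-SVP moves the barrier, counted from the separated molecules, by 0.8 kcal/mol, which counts as about the same. Keep that functional and take the other basis set, and in electronic energy in the gas phase, the change from B3LYP-D3(BJ)/def2-SVP to PBE0-D3(BJ)/def2-TZVP//B3LYP-D3(BJ)/def2-SVP raises the barrier, counted from the separated molecules, by 2.5 kcal/mol. One level is left, and for it, in electronic energy in the gas phase, the change from B3LYP-D3(BJ)/def2-SVP to M06-2X/def2-TZVP//B3LYP-D3(BJ)/def2-SVP raises the barrier, counted from the separated molecules, by 5.9 kcal/mol.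

With the shifts in your notes, write down the barriers themselves. The geometry's own level yields a 10.2 kcal/mol barrier in electronic energy above the separated molecules at B3LYP-D3(BJ)/def2-SVP in the gas phase. The second level comes with a 9.0 kcal/mol barrier in electronic energy above the separated molecules at B3LYP-D3(BJ)/6-31G(d)//B3LYP-D3(BJ)/def2-SVP in the gas phase. Next you have a 9.4 kcal/mol barrier in electronic energy above the separated molecules at PBE0-D3(BJ)/def2-SVP//B3LYP-D3(BJ)/def2-SVP in the gas phase. After that stands a 12.7 kcal/mol barrier in electronic energy above the separated molecules at PBE0-D3(BJ)/def2-TZVP//B3LYP-D3(BJ)/def2-SVP in the gas phase. The remaining entry is a 16.1 kcal/mol barrier in electronic energy above the separated molecules at M06-2X/def2-TZVP//B3LYP-D3(BJ)/def2-SVP in the gas phase.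

And what does the step release or cost between its two sides? At the geometry's own level the calculation finds a -51.7 kcal/mol reaction energy in electronic energy between the separate, relaxed molecules of the two sides at B3LYP-D3(BJ)/def2-SVP in the gas phase. For the second level, note a -55.0 kcal/mol reaction energy in electronic energy between the separate, relaxed molecules of the two sides at B3LYP-D3(BJ)/6-31G(d)//B3LYP-D3(BJ)/def2-SVP in the gas phase. Then comes a -58.6 kcal/mol reaction energy in electronic energy between the separate, relaxed molecules of the two sides at PBE0-D3(BJ)/def2-SVP//B3LYP-D3(BJ)/def2-SVP in the gas phase. Beside it put a -54.2 kcal/mol reaction energy in electronic energy between the separate, relaxed molecules of the two sides at PBE0-D3(BJ)/def2-TZVP//B3LYP-D3(BJ)/def2-SVP in the gas phase. The list closes with a -50.1 kcal/mol reaction energy in electronic energy between the separate, relaxed molecules of the two sides at M06-2X/def2-TZVP//B3LYP-D3(BJ)/def2-SVP in the gas phase.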